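`Cc1co[c:1]([N:4]=[N+:2]=[N-:8])[n:9]1>>Cc1co[c:1]2[n:4][n:2][n:8][n:9]12`

`c1c[n:9][c:1]([N:4]=[N+:2]=[N-:8])o1>>c1c[n:9]2[n:8][n:2][n:4][c:1]2o1`

Taken from left to right as drawn, each of the two reactions is an azide-tetrazole ring closure.

The single change between the two structures is one group: the methyl member carries a methyl group on a ring carbon where the hydrogen member carries a hydrogen atom. That ring carbon has no label and is bonded to N9, an atom whose bonds change, on the left-hand side and on the right-hand side alike: the group stands next to N9. On the left-hand side of each reaction stands an oxazole ring with an azide chain on C1, running from N4 through N2 to the terminal N8. On the right-hand side stands a fused bicycle of two five-membered rings, an oxazole ring and a tetrazole ring. The right-hand side has one new bond, N9-N8, which closes the tetrazole ring. C1-N4 rises to a double bond, C1-N9 and N4-N2 each drop to a single bond, and no link between two atoms is gone. The formal charges on N2 and N8 are absent on the right-hand side.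

Lower means more negative or less positive, and a lower member is named only where the two differ by more than 1.0 kcal/mol; either member's reaction energy is a difference between the reactant and the product, each at its lowest located minimum: right-hand side less left-hand side; at neither level is a structure relaxed again: reactants and products stand as optimised at B3LYP-D3(BJ)/def2-SVP; the reaction energies compared are electronic ones, for the gas phase. At B3LYP-D3(BJ)/def2-SVP the methyl member shows a reaction energy of 13.8 kcal/mol, the hydrogen member one of 15.4 kcal/mol; the difference comes to 1.6 kcal/mol, and the lower value belongs to the methyl member. Taken at B3LYP-D3(BJ)/def2-TZVP, the reaction energy is 13.7 kcal/mol in the methyl member's case and 15.1 kcal/mol in the hydrogen member's, so that the methyl member lies 1.4 kcal/mol lower. The difference, the hydrogen member's reaction energy less the methyl member's, is what a formal exchange would cost or give: the hydrogen member's reaction forwards together with the methyl member's backwards. On going from B3LYP-D3(BJ)/def2-SVP to B3LYP-D3(BJ)/def2-TZVP the reaction energy of the methyl member shifts by -0.1 kcal/mol, the one of the hydrogen member by -0.3 kcal/mol: the difference goes from +1.6 kcal/mol to +1.4 kcal/mol, a change of 0.2 kcal/mol. For this class the count runs over 447 pairs, which draw on 391 reactions: a pair's difference changes by a median of 0.1 kcal/mol, against 0.1 kcal/mol for a reaction energy alone, both as sizes; in eight pairs out of ten the change is 0.3 kcal/mol or less; 162 pairs can be ranked at B3LYP-D3(BJ)/def2-SVP, and at B3LYP-D3(BJ)/def2-TZVP the ranking is unchanged in 153, reversed in none and lost, as too close, in 9; this pair is one of the pairs counted for the class. On a further pair from this class, take the difference at B3LYP-D3(BJ)/def2-TZVP to be its value at B3LYP-D3(BJ)/def2-SVP: within 0.3 kcal/mol of that value eight times out of ten; of the 162 ranked pairs the ranking survives in 153; here the difference is no steadier than a single reaction energy, whose median shift is 0.1 kcal/mol against 0.1 kcal/mol; what is measured is the change of level, not the error of either level. This pair's own difference changes by 0.2 kcal/mol between the two settings, within the rule's 0.3 kcal/mol; the methyl member stays the lower member, at B3LYP-D3(BJ)/def2-SVP and at B3LYP-D3(BJ)/def2-TZVP.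

How often such an estimate holds was counted on some computed cases of the class; for further cases it may hold less often.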